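`C[N+:9](=[CH2:3])[N-:2]C(=O)C(F)(F)F.C[C:7](CO)=[CH2:6]>>C[N:9]1[CH2:3][CH2:6][C@@:7](C)(CO)[N:2]1C(=O)C(F)(F)F` is the hydroxymethyl member, `C[N+:9](=[CH2:3])[N-:2]C(=O)C(F)(F)F.CO[C:7](C)=[CH2:6]>>CO[C@@:7]1(C)[N:2](C(=O)C(F)(F)F)[N:9](C)[CH2:3][CH2:6]1` the methoxy member. The pair shown is made of two reactions of a single class: each time, from left to right as drawn, a 1,3-dipolar cycloaddition of an azomethine imine to an alkene.

One thing differs between the two: the hydroxymethyl member carries a hydroxymethyl group on C7 where the methoxy member carries a methoxy group. Left-hand side, both members: two separate molecules. One is the azomethine imine, identical in both, with a methylene end at C3, a methyl-bearing N9 with the formal plus charge, and N2 with the formal minus charge and the trifluoroacetyl group. The other is an alkene with the C6-C7 double bond: C6 is a methylene end, and C7 bears a methyl group and the varied group. Right-hand side: one molecule, a five-membered ring with two neighbouring nitrogens. Going round it from N9: C3, C6, C7, N2, and back to N9. Bonds, once for both: two bonds form, C3-C6 and N2-C7. C3-N9 drops to a single bond. C6-C7 drops to a single bond. The formal charges on N2 and N9 are gone. Now the group's place. On the left it sits on C7, one of the atoms whose bonds change. On the right it sits on that same C7, now a ring carbon bonded to N2 and C6. In the methoxy member the oxygen is bonded directly to C7; in the hydroxymethyl member a methylene carbon stands between C7 and the oxygen.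

What is compared throughout is the electronic reaction energy in the gas phase; at neither level is a structure relaxed again: reactants and products stand as optimised at B3LYP-D3(BJ)/def2-SVP; one definition serves both members: right-hand side less left-hand side, taken between the separate, relaxed molecules of the two sides; a difference of 1.0 kcal/mol or less is too close to call; above that, the lower reaction energy is the more negative or less positive one. Taken at B3LYP-D3(BJ)/def2-SVP, the reaction energy is -50.1 kcal/mol in the hydroxymethyl member's case and -39.1 kcal/mol in the methoxy member's; the two differ by 11.0 kcal/mol, with the hydroxymethyl member the lower. For the reaction energy at B3LYP-D3(BJ)/def2-TZVP the calculation returns -38.8 kcal/mol for the hydroxymethyl member and -29.1 kcal/mol for the methoxy member: the hydroxymethyl member is lower in reaction energy by 9.7 kcal/mol. Subtracting the hydroxymethyl member's reaction energy from the methoxy member's gives the energy of a formal exchange: the methoxy member's reaction forwards, the hydroxymethyl member's backwards. From B3LYP-D3(BJ)/def2-SVP to B3LYP-D3(BJ)/def2-TZVP, +11.3 kcal/mol is the shift of the hydroxymethyl member's reaction energy and +10.0 kcal/mol that of the methoxy member's: the difference goes from +11.0 kcal/mol to +9.7 kcal/mol, a change of 1.3 kcal/mol. From 303 reactions of this class 288 pairs were formed and counted: this change of level shifts a reaction energy by 8.8 kcal/mol and the difference within a pair by 0.5 kcal/mol, median sizes; in eight pairs out of ten the difference changes by at most 1.1 kcal/mol; 200 pairs can be ranked at B3LYP-D3(BJ)/def2-SVP, and at B3LYP-D3(BJ)/def2-TZVP the ranking is unchanged in 179, reversed in none and lost, as too close, in 21; this pair is one of the pairs counted for the class. If a pair is a new one of this class, the difference at B3LYP-D3(BJ)/def2-SVP serves as the estimate at B3LYP-D3(BJ)/def2-TZVP, to within 1.1 kcal/mol eight times out of ten; the lower member stays the lower in 179 of 200 pairs that can be ranked; single reaction energies are shifted at least twice as much, 8.8 kcal/mol against 0.5 kcal/mol in the median; whether either level is right in itself, these counts do not say. Held against that rule, this pair's difference changes by 1.3 kcal/mol, outside the rule's 1.1 kcal/mol; at B3LYP-D3(BJ)/def2-SVP as at B3LYP-D3(BJ)/def2-TZVP, the lower reaction energy belongs to the hydroxymethyl member.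

How often such an estimate holds was counted on some computed cases of the class; for further cases it may hold less often.

The reaction energies are better taken from ωB97M-V/def2-TZVP, which on the same geometries gives -49.4 kcal/mol for the hydroxymethyl member and -40.6 kcal/mol for the methoxy member.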